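`O=[C:3]=[CH:6]Br.C[Si](C)(C)CC[CH:2]=[O:4]`

Two bonds have to be made in this step, C6-C2 and C3-O4, and you can find both in the reaction as drawn: `O=[C:3]=[CH:6]Br.C[Si](C)(C)CC[CH:2]=[O:4]>>C[Si](C)(C)CC[C@H:2]1[C@H:6](Br)[C:3](=O)[O:4]1`. What else changes? C6-C3 drops to a single bond, and C2-O4 drops to a single bond. Read the left side with me. One molecule has C3 doubly bonded to a terminal oxygen and to C6, and C6 carries the bromine. The other has C2 doubly bonded to O4, and C2 is linked through two methylene groups to the trimethylsilyl group. On the right, C2, C6, C3 and O4 make up a four-membered ring, with the bromine still on C6 and a ring-external oxygen double-bonded to C3. As drawn, from left to right, this step is a [2+2] cycloaddition of a ketene with a carbonyl compound to a beta-lactone.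

Now to the calculation. The saddle point and the minima on both sides were optimised at B3LYP-D3(BJ)/def2-SVP, and every other level you meet today is a single point on those structures. That leaves you with open questions. How high is the barrier? What does each change of level do to it? And how far apart do the two sides of the reaction lie? One convention comes before any energy: unless something else is named, an energy here is an electronic energy at B3LYP-D3(BJ)/def2-SVP in the gas phase, and a barrier is counted from the separated molecules.

Take the shifts before the barriers. Begin with M06-2X/6-31G(d). Going from B3LYP-D3(BJ)/def2-SVP to M06-2X/6-31G(d)//B3LYP-D3(BJ)/def2-SVP, in electronic energy in the gas phase, raises the barrier, counted from the separated molecules, by 2.9 kcal/mol. What about M06-2X/def2-TZVP, with its other basis set? Going from B3LYP-D3(BJ)/def2-SVP to M06-2X/def2-TZVP//B3LYP-D3(BJ)/def2-SVP, in electronic energy in the gas phase, raises the barrier, counted from the separated molecules, by 5.3 kcal/mol. Now leave that functional and ask about PBE0-D3(BJ)/def2-TZVP. Going from B3LYP-D3(BJ)/def2-SVP to PBE0-D3(BJ)/def2-TZVP//B3LYP-D3(BJ)/def2-SVP, in electronic energy in the gas phase, lowers the barrier, counted from the separated molecules, by 1.1 kcal/mol. One level remains, ωB97X-D/def2-SVP. Going from B3LYP-D3(BJ)/def2-SVP to ωB97X-D/def2-SVP//B3LYP-D3(BJ)/def2-SVP, in electronic energy in the gas phase, raises the barrier, counted from the separated molecules, by 3.6 kcal/mol.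

With the shifts in hand, how high is the barrier at each level? Keeping the structures of the saddle point and of the minima on both sides as B3LYP-D3(BJ)/def2-SVP gave them, the barrier in electronic energy above the separated molecules in the gas phase is 12.5 kcal/mol at B3LYP-D3(BJ)/def2-SVP, 15.4 kcal/mol at M06-2X/6-31G(d), 17.8 kcal/mol at M06-2X/def2-TZVP, 11.4 kcal/mol at PBE0-D3(BJ)/def2-TZVP and 16.1 kcal/mol at ωB97X-D/def2-SVP.

Now the reaction energies, taken in that same order of levels. You begin with a reaction energy in electronic energy between the separate, relaxed molecules of the two sides at B3LYP-D3(BJ)/def2-SVP in the gas phase that comes to -36.7 kcal/mol. Next comes a reaction energy in electronic energy between the separate, relaxed molecules of the two sides at M06-2X/6-31G(d)//B3LYP-D3(BJ)/def2-SVP in the gas phase that comes to -41.7 kcal/mol. Then you reach a reaction energy in electronic energy between the separate, relaxed molecules of the two sides at M06-2X/def2-TZVP//B3LYP-D3(BJ)/def2-SVP in the gas phase that comes to -36.5 kcal/mol. Beside it stands a reaction energy in electronic energy between the separate, relaxed molecules of the two sides at PBE0-D3(BJ)/def2-TZVP//B3LYP-D3(BJ)/def2-SVP in the gas phase that comes to -41.7 kcal/mol. The series closes with a reaction energy in electronic energy between the separate, relaxed molecules of the two sides at ωB97X-D/def2-SVP//B3LYP-D3(BJ)/def2-SVP in the gas phase that comes to -41.9 kcal/mol.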